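`C/[CH:8]=[CH:3]/[CH:7]=[CH:4]\[C:1](C1OCCO1)=[C:2]=O`

Along the chain of the reactant, C8 carries a methyl group and is double-bonded to C3. C3 is linked by a single bond to C7, and C7 by a double bond to C4. C4 is linked by a single bond to C1, the carbon that bears the cyclic acetal. That acetal is a ring of five members, two of them oxygen atoms. C1 is double-bonded to C2, and C2 in turn is double-bonded to the ketene oxygen. C3, C7 and C4 each carry one hydrogen, and so does C8. The two chain ends that have to meet are thus C8, with its methyl group, and C2, with its oxygen. Drawn as a reaction, the step is `C/[CH:8]=[CH:3]/[CH:7]=[CH:4]\[C:1](C1OCCO1)=[C:2]=O>>C[C@@H:8]1[CH:3]=[CH:7][CH:4]=[C:1](C2OCCO2)[C:2]1=O`.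

As drawn, from left to right, this step is a six-electron ring closure of a dienylketene to a cyclohexa-2,4-dienone.

One bond forms: C2-C8 closes the ring. In the same step C1-C4 and C7-C3 each rise to a double bond, while C2-C1, C4-C7 and C3-C8 each drop to a single bond. The ring of the product has six members. In that ring C2 is the carbonyl carbon, with C1 on one side bearing the acetal and C8 on the other bearing the methyl group.

Two conventions apply from here on. The level is B3LYP-D3(BJ)/def2-SVP in the gas phase and the energies are given in electronic energy, unless something else is named; a barrier is counted from the minimum at the reactant end of the path. Likewise, bond orders are Wiberg bond orders in the IAO basis.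

The bond to watch along the path is C2-C8, between the two chain ends. 2% into the stretch of the path in which the bonds change, the electronic energy at B3LYP-D3(BJ)/def2-SVP in the gas phase stands at 3.5 kcal/mol above the minimum at the reactant end of the path; C2-C8 is 2.59 Å long (bond order 0.07).

Where does the transition state lie? The transition state comes at 44% of the stretch of the path in which the bonds change.

How high does it stand? The climb comes out as a barrier of 7.0 kcal/mol in electronic energy above the minimum at the reactant end of the path at B3LYP-D3(BJ)/def2-SVP in the gas phase. Beside it stands a barrier of 10.8 kcal/mol in electronic energy above the minimum at the reactant end of the path at ωB97M-V/def2-TZVP//B3LYP-D3(BJ)/def2-SVP in the gas phase.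

How far has the bond change come at the transition state? Judged by how far the bond change has come at the transition state, 29% (under 40% early, over 60% late), the transition state is early; the per cent of the stretch says where it lies on the way, which is another measure.

Where on the path does the new bond C2-C8 reach the midpoint of its change? C2-C8 is half changed at 58% of the stretch of the path in which the bonds change. The path has a single stage.

The bond to look at next is again C2-C8. 96% into the stretch of the path in which the bonds change, the electronic energy at B3LYP-D3(BJ)/def2-SVP in the gas phase stands at 14.3 kcal/mol below the minimum at the reactant end of the path; C2-C8 is 1.64 Å long (bond order 0.89).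

The point at 96% of that stretch is not the path's end: its energy stands 13.1 kcal/mol above the minimum at the product end of the path. The calculation gives a reaction energy of -27.4 kcal/mol in electronic energy between the minima at the two ends of the path at B3LYP-D3(BJ)/def2-SVP in the gas phase.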